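Let us start from what is drawn. In `O=[CH:7][CH2:4][C:6](=[O:3])[NH2:5]` an amide and an aldehyde share the methylene carbon C4. The amide carbon C6 carries O3 and the nitrogen N5, and C7 on the other side of C4 carries its own oxygen and a hydrogen. In `C[C:7](=O)[CH2:4][C:6](=[O:3])[NH2:5]` that hydrogen is replaced by a methyl group, and everything else stays as it was. The step is `O=[CH:7][CH2:4][C:6](=[O:3])[NH2:5]>>[O:3]=[C:6]=[CH2:4].O=[CH:7][NH2:5]`. N5-C7 forms, C4-C7 breaks and C6-N5 breaks, with C4, C7, N5 and C6 making a ring of four atoms at the saddle point. The varied group therefore sits directly on C7, an atom that gains one bond and gives up another.

What would one say from the structures alone? The forecaster reasoned that the approach of the nitrogen to the carbonyl carbon decides the matter. It reasoned that a methyl group pushes electron density onto that carbon and should dull its appetite for a nucleophile. The methyl group was also expected to take up room where the nitrogen must come in. The forecaster concluded that both effects should make the climb harder for the methyl member, by a clear gap.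

Now we need energies, and we fix the convention: unless something else is named, an energy here is an electronic energy at ωB97M-V/def2-TZVP on geometries from B3LYP-D3(BJ)/def2-SVP in the gas phase, and a barrier is counted from the minimum at the reactant end of the path. On the order of the two barriers: the blind forecast that the hydrogen member would have the lower barrier holds: the barrier in electronic energy above the minimum at the reactant end of the path at ωB97M-V/def2-TZVP//B3LYP-D3(BJ)/def2-SVP in the gas phase for the methyl member, 63.1 kcal/mol, is higher than that for the hydrogen member, 61.3 kcal/mol. The calculation gives the difference directly, as the barrier in electronic energy above the minimum at the reactant end of the path at ωB97M-V/def2-TZVP//B3LYP-D3(BJ)/def2-SVP in the gas phase of the methyl member lies 1.8 kcal/mol above that of the hydrogen member. On the size of the gap: the blind forecast of 3.0 kcal/mol for the gap by which the hydrogen member would lie below the other, both barriers taken in electronic energy above the minimum at the reactant end of the path at ωB97M-V/def2-TZVP//B3LYP-D3(BJ)/def2-SVP in the gas phase, came out 1.2 kcal/mol too large, which counts as a hit.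

Next we look at each saddle point. The group stands on C7. We ask about the new bond to nitrogen, and the calculation finds that N5-C7 at the transition state of the hydrogen member, 1.66 Å, is shorter than C7-N5 at the transition state of the methyl member, 1.72 Å. The other bond at C7 is the one to the methylene carbon, and here C4-C7 at the transition state of the hydrogen member, 2.10 Å, is shorter than that bond at the transition state of the methyl member, 2.15 Å. For how far the bonds have come we need a definition: by bond order is meant the Wiberg bond order in the IAO basis, at B3LYP-D3(BJ)/def2-SVP. With that in hand, at the transition state of the hydrogen member, C4-C7 and N5-C7 are about equally far along. As for the place of the saddle point on the path, the transition state is central in both members. For the remaining quantities the calculation finds that the two members are about the same in the C6-N5 distance, the mean share of their change in bond order that the three forming and breaking bonds have made and the synchronicity, all at the transition state. That leaves where the step ends, and there the reaction energy in electronic energy between the minima at the two ends of the path at ωB97M-V/def2-TZVP//B3LYP-D3(BJ)/def2-SVP in the gas phase for the methyl member, 24.2 kcal/mol, is higher than that for the hydrogen member, 21.7 kcal/mol.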